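A: Take the bonds in `[CH:7](COc1[c:2]cn([C@H]2O[C@@H](CO)C(F)(F)C2)c(n1)=O)=[CH2:1]>>[c:2]12cn([C@@H]3CC(F)([C@@H](O3)CO)F)c(nc2OC[CH:7][CH2:1]1)=O`. C1-C2 forms, and no bond drawn breaks. C1-C7 falls to a single bond.

B: What sits on those atoms?

A: C2 is the ring carbon that bears the radical in the reactant, and its neighbour in the ring carries the oxygen of the allyl group. C1 is the terminal methylene carbon of that group. C7 is the inner alkene carbon, joined to the methylene next to oxygen. In the product the radical stands on C7.

B: How do you class the step?

A: Read left to right, the step is a six-membered ring closure by an aryl radical onto an allyl group.

B: Then the open questions. How far apart are C1 and C2 in the transition state? And how does C1-C7 look there, beside the two minima?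

A: The optimised transition state shows a C1-C2 distance of 2.35 Å at the saddle point, next to a C1-C7 distance of 1.34 Å at the saddle point.

B: And on either side of it?

A: Beside these, the computation gives C1-C7 of length 1.32 Å at the reactant end and a C1-C7 distance of 1.48 Å at the end of the path. The new ring in the product has C1-C2 of length 1.51 Å at the path's product end.

B: How high is the barrier?

A: The zero is the minimum at the start of the path, in gas-phase electronic energy. Behind the energies and coordinates stands a neural network potential, OrbMol v2. The calculation puts this step at a 4.4 kcal/mol barrier. The barrier belongs to a single starting conformer.

B: And where does the product lie in energy?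

A: The step comes with a -41.5 kcal/mol reaction energy between the two end minima. The potential approximates ωB97M-V with def2-TZVPD.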